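The bonds to look at in `O=[c:9]1[o:5][c:3](C2OCCO2)[n:6][n:8]1C1CC1>>O=[C:9]=[O:5].C1COC([C:3]#[N+:6][N-:8]C2CC2)O1` are C3-O5 and N8-C9: both break, and the drawing shows no new bond forming. The step drawn here, read from left to right, is a loss of carbon dioxide from a 1,3,4-oxadiazol-2(3H)-one to a nitrile imine.

On the left stands a five-membered ring of C9, O5, C3, N6 and N8. C9 carries the carbonyl oxygen, C3 carries a dioxolane ring and N8 carries a cyclopropyl group. Cut C3-O5 and N8-C9, and the ring comes apart into two fragments. C9 leaves with O5 and the carbonyl oxygen as carbon dioxide, and C9-O5 rises to a double bond. The other fragment keeps C3, N6 and N8 as a chain, with the dioxolane ring on C3 and the cyclopropyl group on N8. C3-N6 is drawn there as a triple bond, N6 carries a positive charge and N8 a negative one.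

As someone who wants that product in hand, I have three questions. How high does the saddle point stand above the ring compound? What energy separates the two ends of the path? And how far do these numbers differ from level to level?

The saddle point and the minima on both sides were optimised at B3LYP-D3(BJ)/def2-SVP, and every other level named here is a single point on those structures. The level is B3LYP-D3(BJ)/def2-SVP in the gas phase, the energies are given in electronic energy and a barrier is counted from the minimum at the reactant end of the path, unless something else is named.

For the climb out of the ring, the calculation finds a barrier of 54.6 kcal/mol above the minimum at the reactant end of the path, in electronic energy at B3LYP-D3(BJ)/def2-SVP in the gas phase. Across the whole step comes a 39.3 kcal/mol reaction energy between the minima at the two ends of the path, in electronic energy at B3LYP-D3(BJ)/def2-SVP in the gas phase.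

Now the single points, one basis set after another. The first of them gives a barrier of 63.4 kcal/mol above the minimum at the reactant end of the path, in electronic energy at M06-2X/6-31G(d)//B3LYP-D3(BJ)/def2-SVP in the gas phase. For the whole step it has a 48.2 kcal/mol reaction energy between the minima at the two ends of the path, in electronic energy at M06-2X/6-31G(d)//B3LYP-D3(BJ)/def2-SVP in the gas phase. How far is that barrier from the one at the geometry's own level? Set against B3LYP-D3(BJ)/def2-SVP, M06-2X/6-31G(d)//B3LYP-D3(BJ)/def2-SVP raises the barrier, counted from the minimum at the reactant end of the path, by 8.8 kcal/mol; both barriers are in electronic energy in the gas phase.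

A second basis set of the same family comes next, and with it the step carries a barrier of 59.6 kcal/mol above the minimum at the reactant end of the path, in electronic energy at M06-2X/6-311+G(d,p)//B3LYP-D3(BJ)/def2-SVP in the gas phase. Across the whole step this single point shows a 43.3 kcal/mol reaction energy between the minima at the two ends of the path, in electronic energy at M06-2X/6-311+G(d,p)//B3LYP-D3(BJ)/def2-SVP in the gas phase. What is the shift this time? Set against B3LYP-D3(BJ)/def2-SVP, M06-2X/6-311+G(d,p)//B3LYP-D3(BJ)/def2-SVP raises the barrier, counted from the minimum at the reactant end of the path, by 5.0 kcal/mol; both barriers are in electronic energy in the gas phase.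

The last single point uses a basis set of another family, which brings a barrier of 60.8 kcal/mol above the minimum at the reactant end of the path, in electronic energy at M06-2X/def2-TZVP//B3LYP-D3(BJ)/def2-SVP in the gas phase. For the whole step it has a 44.1 kcal/mol reaction energy between the minima at the two ends of the path, in electronic energy at M06-2X/def2-TZVP//B3LYP-D3(BJ)/def2-SVP in the gas phase. And the distance from the geometry's own level here? Set against B3LYP-D3(BJ)/def2-SVP, M06-2X/def2-TZVP//B3LYP-D3(BJ)/def2-SVP raises the barrier, counted from the minimum at the reactant end of the path, by 6.2 kcal/mol; both barriers are in electronic energy in the gas phase.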